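`CO[C:9](=[CH2:6])[N-:8][N+:2]#[C:4]c1ccc(C(F)(F)F)cc1`

No bond has to break outright and one has to be made, C4-C6: `CO[C:9](=[CH2:6])[N-:8][N+:2]#[C:4]c1ccc(C(F)(F)F)cc1>>CO[C:9]1=[N:8][N:2]=[C:4](c2ccc(C(F)(F)F)cc2)[CH2:6]1`. As drawn, from left to right, this step is a 1,5-electrocyclisation of an N-vinyl nitrile imine.

Let us read the left side slowly, atom by atom. C6 is the methylene end of a vinyl group. C9 is the other carbon of that vinyl group, and it carries the methoxy group and N8. N8 has a formal negative charge and is joined to N2, which has a formal positive charge. N2 is triple-bonded to C4, and C4 carries a benzene ring with a trifluoromethyl group para to C4. So C6, C9, N8, N2 and C4 make up an open chain, and C4-C6 joins its two ends.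

Now the right side. The drawing there holds a five-membered ring. The methoxy group stays on C9, the benzene ring stays on C4, and C6 is a methylene carbon bonded to both of them.

The new bond is not the whole of the change as drawn. C9-C6 drops to a single bond. N8-C9 rises to a double bond. C4-N2 goes from a triple bond to a double bond. N8-N2 is drawn single on both sides. The right side is drawn neutral at every atom.

Two conventions go on the board. Unless the sentence names something else, read every energy as electronic energy at B3LYP-D3(BJ)/def2-SVP in the gas phase and every barrier as measured from the minimum at the reactant end of the path. By bond order is meant the Wiberg bond order in the IAO basis, by charge the IAO charge.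

The atoms to watch are C4 and C6: the point at 1% of the stretch of the path in which the bonds change has an electronic energy at B3LYP-D3(BJ)/def2-SVP in the gas phase of 10.3 kcal/mol above the minimum at the reactant end of the path, with 2.79 Å for C4-C6 (bond order 0.11).

Where along the stretch does the transition state for closing C4-C6 lie? The transition state is reached at 28% of the stretch of the path in which the bonds change. How far has the bond change around C4-C6 come at that saddle point? Judged by how far the bond change has come at the transition state, 24% (under 40% early, over 60% late), the transition state is early; the per cent of the stretch says where it lies on the way, which is another measure.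

How high is the barrier to closing C4-C6? The calculation gives a 13.6 kcal/mol barrier at B3LYP-D3(BJ)/def2-SVP in the gas phase, in electronic energy, above the minimum at the reactant end of the path. Beside it stands a 10.8 kcal/mol barrier at ωB97M-V/def2-TZVP//B3LYP-D3(BJ)/def2-SVP in the gas phase, in electronic energy, above the minimum at the reactant end of the path.

The path runs in one stage. At what point of the stretch is C4-C6 half changed? C4-C6 is half changed at 48% of the stretch of the path in which the bonds change.

What do C4 and C6 show at the last point we take, close to the far side of the stretch? The point at 99% of the stretch of the path in which the bonds change has an electronic energy at B3LYP-D3(BJ)/def2-SVP in the gas phase of 28.8 kcal/mol below the minimum at the reactant end of the path, with 1.66 Å for C4-C6 (bond order 0.96). The path goes on beyond the point at 99% of that stretch: the energy there is still 17.6 kcal/mol above the minimum at the product end of the path. For the whole step we find a -46.4 kcal/mol reaction energy at B3LYP-D3(BJ)/def2-SVP in the gas phase, in electronic energy, between the minima at the two ends of the path. B3LYP-D3(BJ)/def2-SVP puts this step's reaction energy too high: on the same geometries ωB97M-V/def2-TZVP gives -57.9 kcal/mol.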